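Start with what hangs on the reacting atoms in `C[N-:7][N+:9]#[C:5]C(F)(F)F.CC(C)[C:6]#[CH:1]>>CC(C)[c:6]1[c:5](C(F)(F)F)[n:9][n:7](C)[cH:1]1`: the nitrile imine carries a methyl group on N7 and a trifluoromethyl group on C5, and the alkyne carries an isopropyl group on C6 and a hydrogen on C1. As drawn, from left to right, this step is a 1,3-dipolar cycloaddition of a nitrile imine to an alkyne. The nitrile imine is an open chain of three reacting atoms, C5, N9 and N7. As drawn, C5 is triple-bonded to N9, N9-N7 is a single bond, N9 bears a formal positive charge and N7 a formal negative charge. N9 carries no substituent of its own. The trifluoromethyl group is joined to C5 through a carbon-carbon single bond, and its three fluorines are not among the reacting atoms. The alkyne is a terminal one, with C6 and C1 sharing the triple bond. The isopropyl group is joined to C6 through its branching carbon, which holds two methyl groups and a hydrogen. Two new bonds form. C5-C6 joins the carbon end of the nitrile imine to the alkyne carbon with the isopropyl group, and N7-C1 joins the negatively charged nitrogen to the alkyne carbon with the hydrogen. As drawn, C5-N9 drops to a double bond, and C6-C1 drops to a double bond. The product is a neutral pyrazole, a five-membered ring with the trifluoromethyl and isopropyl groups on neighbouring ring carbons, the methyl group on N7 and the hydrogen on C1. Gas phase, electronic energies, barriers from the separated molecules; the geometries come from B3LYP-D3(BJ)/def2-SVP. Between B3LYP-D3(BJ)/def2-SVP and ωB97M-V/def2-TZVP this step's barrier moves by +5.0 kcal/mol: from 3.5 kcal/mol to 8.5 kcal/mol. That move has a median of +3.5 kcal/mol in its class (103 steps computed alike) and runs from +2.6 kcal/mol to +4.8 kcal/mol in eight of ten: this step lies over the upper end of that span. A next step of this class computed alike: its barrier at B3LYP-D3(BJ)/def2-SVP plus the class's median, give or take 1.3 kcal/mol, is what to expect at ωB97M-V/def2-TZVP: it held in eight of ten or more of these steps. This step's own sum, 7.0 kcal/mol, misses its barrier at ωB97M-V/def2-TZVP by 1.5 kcal/mol: more than the allowance; with nothing added the two barriers lie 5.0 kcal/mol apart; this step is itself among the 103 steps counted.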